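Notes to self, so I remember what "the barrier" means for this step. Start with the drawn structures. In `C/[N:9]=[N+:2](/C)[O-:8]`, N9 carries a methyl group and a double bond to N2. N2 carries the second methyl group and O8; N2 has the positive formal charge and O8 the negative one. In `[CH2:5]=[CH:6]OC`, C6 carries the methoxy group and C5 is a bare methylene end. N9-C6 forms and O8-C5 forms, which closes the ring of five atoms in `CO[C@@H:6]1[CH2:5][O:8][N:2](C)[N:9]1C`, here on the endo path. N9-N2 drops to a single bond, and so does C6-C5.

The forecaster reasoned that the azoxy group would be a sluggish partner. It expected the stabilisation of that group to be surrendered at the transition state. Two new sigma bonds should replace pi bonding, so the step should release energy. The weak nitrogen-nitrogen and nitrogen-oxygen single bonds of the ring should give some of that back. The lost delocalization of the azoxy group was expected to do the same.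

How high is the climb, then? The level is ωB97M-V/def2-TZVP//B3LYP-D3(BJ)/def2-SVP in the gas phase and the energies are given in electronic energy, unless something else is named; a barrier is counted from the separated molecules. For this saddle point the calculation finds a barrier in electronic energy above the separated molecules at ωB97M-V/def2-TZVP//B3LYP-D3(BJ)/def2-SVP in the gas phase that comes to 30.3 kcal/mol. The blind forecast of 24.0 kcal/mol for the barrier in electronic energy above the separated molecules at ωB97M-V/def2-TZVP//B3LYP-D3(BJ)/def2-SVP in the gas phase came out 6.3 kcal/mol too low.

Now the step as a whole, which comes to a -17.5 kcal/mol reaction energy in electronic energy between the separate, relaxed molecules of the two sides at ωB97M-V/def2-TZVP//B3LYP-D3(BJ)/def2-SVP in the gas phase. The blind forecast of -15.0 kcal/mol for the reaction energy in electronic energy between the separate, relaxed molecules of the two sides at ωB97M-V/def2-TZVP//B3LYP-D3(BJ)/def2-SVP in the gas phase came out 2.5 kcal/mol too high.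

Same saddle point, other starting point of the count. The calculation also has a barrier in electronic energy above the complex of the two partners at ωB97M-V/def2-TZVP//B3LYP-D3(BJ)/def2-SVP in the gas phase that comes to 33.0 kcal/mol.

Next, the level of theory. On the geometries optimised at B3LYP-D3(BJ)/def2-SVP, the saddle point's and those of the minima on both sides, the barrier in electronic energy above the separated molecules in the gas phase comes to 24.3 kcal/mol at B3LYP-D3(BJ)/def2-SVP, 28.5 kcal/mol at M06-2X/6-311+G(d,p), 24.0 kcal/mol at PBE0-D3(BJ)/def2-SVP, 28.2 kcal/mol at PBE0-D3(BJ)/def2-TZVP and 30.3 kcal/mol at ωB97M-V/def2-TZVP. The geometries stay put in these comparisons, and only the energy evaluation changes. Now the shifts, one at a time. First, in electronic energy in the gas phase, the change from B3LYP-D3(BJ)/def2-SVP to M06-2X/6-311+G(d,p)//B3LYP-D3(BJ)/def2-SVP raises the barrier, counted from the separated molecules, by 4.2 kcal/mol. Next, in electronic energy in the gas phase, the change from B3LYP-D3(BJ)/def2-SVP to PBE0-D3(BJ)/def2-SVP//B3LYP-D3(BJ)/def2-SVP moves the barrier, counted from the separated molecules, by 0.3 kcal/mol, which counts as about the same. Last, in electronic energy in the gas phase, the change from B3LYP-D3(BJ)/def2-SVP to PBE0-D3(BJ)/def2-TZVP//B3LYP-D3(BJ)/def2-SVP raises the barrier, counted from the separated molecules, by 3.9 kcal/mol.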